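`C[C:6](=[C:2]=[NH:7])[C:4](=[O:3])[C:9]#N`

Four atoms carry the change: C2, C6, C4 and C9, and at the saddle point they form a ring of four reacting atoms. In the starting molecule `C[C:6](=[C:2]=[NH:7])[C:4](=[O:3])[C:9]#N` the cyano carbon C9 is bonded to the carbonyl carbon C4. C4 is bonded to C6, which also bears the methyl group, and C6 is doubly bonded to C2, the middle carbon of the cumulated unit that ends at N7.

What has to happen to reach `[H]/[N:7]=[C:2](\[C:9]#N)[C:6](C)=[C:4]=[O:3]`? The cyano group moves from one end of the three-carbon chain to the other. C4-C9 breaks and C9-C2 forms. The drawn double bonds shift along with it: C4-C6 rises to a double bond, while C6-C2 drops to a single bond. The cumulated unit thus changes ends: in the product it runs from C6 through C4 to O3, and N7 is left as an imine nitrogen on C2.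

The saddle point and the minima on both sides of it were optimised at B3LYP-D3(BJ)/def2-SVP in the gas phase. Every other level named below is a single point on those same structures.

How high is the barrier for this migration, and how does its value depend on the level at which the energy is evaluated? For what follows, energies are given in electronic energy at B3LYP-D3(BJ)/def2-SVP in the gas phase, unless something else is named, and a barrier is counted from the minimum at the reactant end of the path.

What does going to the other two levels do to the barrier? Taking them in turn, set against B3LYP-D3(BJ)/def2-SVP, M06-2X/def2-TZVP//B3LYP-D3(BJ)/def2-SVP raises the barrier, counted from the minimum at the reactant end of the path, by 5.1 kcal/mol, both in electronic energy in the gas phase. For the remaining level, set against B3LYP-D3(BJ)/def2-SVP, ωB97M-V/def2-TZVP//B3LYP-D3(BJ)/def2-SVP raises the barrier, counted from the minimum at the reactant end of the path, by 4.1 kcal/mol, both in electronic energy in the gas phase.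

Which barriers stand behind these shifts? In the same order of levels, keeping the structures of the saddle point and of the minima on both sides as B3LYP-D3(BJ)/def2-SVP gave them, the barrier in electronic energy above the minimum at the reactant end of the path in the gas phase is 37.6 kcal/mol at B3LYP-D3(BJ)/def2-SVP, 42.7 kcal/mol at M06-2X/def2-TZVP and 41.7 kcal/mol at ωB97M-V/def2-TZVP.

And what of the energy difference between the two isomers? The geometry's own level yields a -4.4 kcal/mol reaction energy in electronic energy between the minima at the two ends of the path at B3LYP-D3(BJ)/def2-SVP in the gas phase. Next comes a -5.1 kcal/mol reaction energy in electronic energy between the minima at the two ends of the path at M06-2X/def2-TZVP//B3LYP-D3(BJ)/def2-SVP in the gas phase. The third value is a -5.2 kcal/mol reaction energy in electronic energy between the minima at the two ends of the path at ωB97M-V/def2-TZVP//B3LYP-D3(BJ)/def2-SVP in the gas phase.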